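The forecaster's first thought on seeing `n12c3c(c(c(c1sc2=C)[C@](OCC(F)(F)F)([O-:8])[NH2+:5]CCC)=O)cc(F)c(c3)-c1ccc(cc1)N.c1ccc[c:1]([nH:7]1)=[O:10]>>C(CO[C@@]([OH:8])([NH:5]CCC)c1c2sc(=C)n2c2cc(c(F)cc2c1=O)-c1ccc(cc1)N)(F)(F)F.c1c[n:7][c:1]([OH:10])cc1` was that the pyridone should act as a shuttle at both of its ends. The step is a proton relay by way of 2-pyridone which converts a zwitterionic tetrahedral adduct into the neutral one.

What can be read off the drawing before any energy is asked for? In the reactants O8 bears a negative charge and N5 a positive one. N5 holds H5, N7 of the pyridone holds H7, and O10 is double-bonded to C1. In the products the former H7 is bonded to O8 and the former H5 to O10. Two bonds form, O8-H7 and H5-O10, and two break, N5-H5 and N7-H7.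

How high should the barrier be? The forecaster reasoned that in the gas phase only their closeness would stabilise the separated charges. It reasoned that neutralising those charges should release a great deal of energy. The forecaster expected the partners to lie close enough that little reorganisation would be needed. The forecaster then fixed a figure for the barrier that should remain.

How far should each proton have moved at the transition state? The forecaster reasoned that the alkoxide at O8 should be the driving partner. It expected H7 to lead. It expected O8-H7 at the saddle point to be close to a stretched hydroxyl bond. The forecaster thought that this would make O10 more basic and pull H5 from N5. It expected N5-H5 to be stretched, though short of a full transfer.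

Each of these claims can now be checked. OrbMol v2 (a neural network potential) produced coordinates and energies. Barriers start from the starting minimum, in gas-phase free energy (298 K, 1 atm, low modes after Grimme); at the reactant end the molecules lie together as a single complex.

What is the barrier? The calculation shows a barrier that comes to 1.6 kcal/mol. The blind forecast of 3.0 kcal/mol for the barrier proved 1.4 kcal/mol too high. Just one starting conformer and arrangement of the partners was followed.

Next comes the new bond on the alkoxide oxygen. The product has O8-H7 of length 0.99 Å in the path's last minimum, and the saddle point has O8-H7 at 1.14 Å at the saddle. The guess of 1.15 Å for O8-H7 turned out 0.01 Å too long.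

What of the bond that H7 gives up on the pyridone? The reactant has N7-H7 at 1.05 Å in the path's first minimum, and the saddle point has an N7-H7 distance of 1.36 Å in the transition state. To compare the two bonds to H7, a second measure is needed. Bond orders are Wiberg values, computed with GFN2-xTB. The saddle point has a bond order of 0.51 for O8-H7 at the saddle and a bond order of 0.35 for N7-H7.

Then there is the oxygen of the pyridone, which must receive H5. At the saddle point it shows a bond order of 0.17 for H5-O10 and a bond order of 1.39 for O10-C1. In distance, the product has H5-O10 measuring 1.01 Å at the product end of the path, and the saddle point has H5-O10 measuring 1.52 Å at the saddle.

One bond remains to be examined, the one that breaks at the ammonium nitrogen. Its saddle point shows a bond order of 0.72 for N5-H5. The reactant has N5-H5 of length 1.04 Å at the start of the path, and the saddle point has N5-H5 of length 1.09 Å at the saddle. The forecast of 1.20 Å for N5-H5 proved 0.11 Å too long. The potential aims to copy ωB97M-V with def2-TZVPD. To agree with DFT on like steps, the energy of the saddle point was lowered by three tenths of a kcal/mol. A hydrogen bond that is not drawn joins a hydrogen on nitrogen of the substrate to a carbonyl oxygen of the substrate at the start and at the transition state.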